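Describe the step `C[C@H]1C[N:7](CCn2c3cc(Br)ccc3cc2)CCN1.C[CH2:2][Br:6]>>C[C@H]1C[N@@+:7](CCn2ccc3ccc(Br)cc32)([CH2:2]C)CCN1.[Br-:6]`: which bonds change, what its transition state looks like, and how high its barrier is.

How long are N7-C2 and C2-Br6 at the saddle point, and how high is the barrier?

The drawing shows an SN2 attack on an alkyl halide by a tertiary amine.

The substrate is a six-membered ring with two nitrogen atoms opposite each other. One of them, N7, has three carbon neighbours: the two ring carbons beside it and a two-carbon chain that ends on the ring nitrogen of a bromoindole. The other ring nitrogen bears a hydrogen, and the ring carbon next to that nitrogen bears a methyl group. In the bromoethane, C2 is a methylene carbon that bears a methyl group and Br6.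

Two bonds change: N7-C2 forms and C2-Br6 breaks. In the product, N7 holds four carbon groups and a formal positive charge, the ethyl group being the new one, and Br6 stands alone as bromide with a formal negative charge. The bromine on the indole and the other ring nitrogen look the same on both sides of the drawing.

The drawing leaves these matters open. How long are the two bonds at the saddle point, and how much bonding does each carry there? Which partner gives up charge?

The bromoethane side shows a C2-Br6 distance of 1.96 Å at the path's reactant end. The saddle point has 2.07 Å for N7-C2 and 2.49 Å for C2-Br6 at the saddle, and the product has N7-C2 measuring 1.52 Å in the path's last minimum.

Bond orders (Wiberg) and charges are those of GFN2-xTB. On that measure, the two bonds carry an N7-C2 bond order of 0.29 in the transition state and a C2-Br6 bond order of 0.57.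

As for the charge, the substrate has given up charge at the transition state, and the bromoethane has taken up charge at the transition state.

The height of the step remains.

Both energies and geometries are those of OrbMol v2 (a neural network potential). The scale is gas-phase electronic energy, from the complex of the two partners, except where stated. This step has a 29.0 kcal/mol barrier. A single starting conformer underlies the barrier. The potential stands in for ωB97M-V with def2-TZVPD.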